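Student: How high would somebody guess the barrier for this hydrogen shift from the drawings alone, and how does that guess compare with the calculation?

Tutor: Let us begin where the forecaster began. The forecaster thought of the step as a hydrogen shift inside one molecule. The starting structure is `[H]/[N:8]=[C:7](\NC)[C:3](=[O:1])[CH3:2]` and the product is `CN[C+:7]([NH2:8])[C:3]([O-:1])=[CH2:2]`. The drawings show what has to happen. H2 sits on the methyl carbon C2, next to the carbonyl carbon C3. C3 is bonded to C7, and C7 carries the imine nitrogen N8. C2-H2 breaks and N8-H2 forms, and the reacting atoms C2, C3, C7, N8 and H2 make a ring of five atoms.

Now the reasoning toward the guesses. The forecaster reasoned that the methyl hydrogen next to the ketone should be somewhat acidic and that the lone pair on the imine nitrogen should be a good base. It thought, however, that the product would be costly. As drawn, the product carries a negative formal charge on O1 and a positive one on C7. The forecaster argued that no neutral closed-shell drawing could be written for it. With no solvent around the molecule, such separated charges were expected to lie well above the neutral starting material. The forecaster inferred that the transition state should therefore look like the product. In the forecaster's view the bond to carbon would be mostly gone there, and the bond to nitrogen would be close to complete.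

There was a second argument for the height of the barrier. The forecaster reasoned that a ring of five atoms could not bring carbon, hydrogen and nitrogen close to a straight line. That bent arrangement was expected to add to the cost. The forecaster concluded that the bent ring, the breaking of a bond from carbon to hydrogen and the charge-separated product would all push the barrier up.

Now to what the calculation gives, geometry before energy. The saddle point shows lengths of 1.23 Å for N8-H2 and 1.56 Å for C2-H2 at the transition state. For reference, the calculation gives a C2-H2 distance of 1.10 Å at the reactant end of the path, and it gives an N8-H2 distance of 1.01 Å at the product end of the path. The saddle point has a single imaginary frequency of 1422i cm-1, and the motion belonging to it is the travel of H2 between its two partners.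

To ask how far the bonds have changed we need a convention: the bond orders are of Wiberg's kind, in the IAO basis and the charges are IAO charges. The calculation finds that N8-H2 has made 58% of its change in bond order at the transition state, and that C2-H2 has made 64% of its change in bond order. As for the course of the path, along the path the bonds change in one stage.

Energies need a convention too: the level is B3LYP-D3(BJ)/def2-SVP in the gas phase and the energies are given in electronic energy, unless something else is named; a barrier is counted from the minimum at the reactant end of the path. The climb from the ketone to the saddle point comes out as a barrier of 38.1 kcal/mol in electronic energy above the minimum at the reactant end of the path at B3LYP-D3(BJ)/def2-SVP in the gas phase. The calculation also gives a reaction energy of 21.6 kcal/mol in electronic energy between the minima at the two ends of the path at B3LYP-D3(BJ)/def2-SVP in the gas phase.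

Now we can go through the guesses one at a time. On the energy, the blind forecast of 45.0 kcal/mol for the barrier in electronic energy above the minimum at the reactant end of the path at B3LYP-D3(BJ)/def2-SVP in the gas phase came out 6.9 kcal/mol too high. On where the saddle point lies along the path, the blind forecast that the transition state would be late holds: the transition state is late. On the bond to nitrogen, the blind forecast of 1.26 Å for N8-H2 at the transition state came out 0.03 Å too long, which counts as a hit. On the bond to carbon, the forecast of 1.42 Å for C2-H2 came out 0.14 Å too short, which counts as a hit.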